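Start with the groups around the reacting atoms in the reaction as drawn: `CC(C)(C)/[C:4]([C:3](=[OH+])[CH:9]=[CH2:6])=[CH:8]\Cl>>CC(C)(C)[C:4]1=[C:3](O)[CH+:9][CH2:6][C@H:8]1Cl`. As drawn, from left to right, this step is a Nazarov cyclisation.

C4 carries a tert-butyl group and is double-bonded to C8, which carries a chlorine and one hydrogen. Next to C4 stands C3, which carries the oxygen. That oxygen is double-bonded to C3, holds a hydrogen and bears the formal positive charge of the cation. On the other side of C3 sits C9, with one hydrogen, double-bonded to C6, a methylene end with two hydrogens and no other group. The open chain therefore runs C8, C4, C3, C9, C6, with a carbon-carbon double bond on each side of C3, and no ring is drawn in the reactant. The two ends of the chain differ in what they carry: C8 has the chlorine, and its neighbour C4 has the tert-butyl group, while the neighbour of C6 is the plain C9.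

The one new bond is C6-C8, which joins those two ends. C6-C9 drops to a single bond, and C4-C8 drops to a single bond. The chlorine stays on C8, the tert-butyl group on C4 and the oxygen on C3.

The product holds a five-membered carbon ring. In it, C8 is a drawn stereocentre bearing chlorine and hydrogen, C9 bears one hydrogen and the formal positive charge, C3 bears a neutral hydroxyl group, and the ring's double bond is shared by the hydroxyl-bearing carbon and the tert-butyl-bearing carbon.

Both barriers are electronic energies in the gas phase, counted from the reactant at its lowest located minimum, on geometries from B3LYP-D3(BJ)/def2-SVP. 16.6 kcal/mol at M06-2X/def2-TZVP, 16.3 kcal/mol at ωB97M-V/def2-TZVP: this step's barrier moves by -0.3 kcal/mol between the two. Its class, 130 steps computed alike, has a median of -0.7 kcal/mol for that change, with eight of ten from -1.4 kcal/mol to -0.2 kcal/mol: this step lies inside that span. A next step of this class computed alike: its barrier at M06-2X/def2-TZVP plus the class's median, give or take 0.7 kcal/mol, is what to expect at ωB97M-V/def2-TZVP: it held in eight of ten or more of these steps. For this step too the sum came within the allowance: 15.9 kcal/mol, 0.4 kcal/mol from its barrier at ωB97M-V/def2-TZVP; with nothing added the two barriers lie 0.3 kcal/mol apart; this step is one of the 130 steps counted.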